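`C[S@:9]([CH2:3][C:6](Cl)=[CH2:7])=[N:4]C(=O)c1ccc([N+](=O)[O-])cc1`

What sits on the reacting atoms as drawn? Sulfur S9 carries a methyl group, nitrogen N4 and the methylene carbon C3. N4 bears a benzoyl group with a nitro group on its ring. C6 carries a chlorine atom and stands between C3 and the terminal methylene carbon C7. The whole step is drawn as `C[S@:9]([CH2:3][C:6](Cl)=[CH2:7])=[N:4]C(=O)c1ccc([N+](=O)[O-])cc1>>C[S:9][N:4](C(=O)c1ccc([N+](=O)[O-])cc1)[CH2:7][C:6](Cl)=[CH2:3]`. Reading across the arrow, C7-N4 forms, C3-S9 breaks, C6-C3 rises to a double bond, and C7-C6 and S9-N4 each drop to a single bond.

The step drawn here, read from left to right, is a [2,3] rearrangement of an allyl sulfilimine to an N-allyl sulfenamide.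

What should such a climb cost? The forecaster thought a cyclic array should be easy for a flexible allyl chain. The forecaster reasoned that a weak sulfur-carbon bond would be exchanged for a much stronger carbon-nitrogen bond. The acyl group should make nitrogen a slightly poorer attacker, and the chlorine on C6 should add a mild slowing effect. And what of the overall energy change? The forecaster pictured a charge-separated ylide going over to a neutral amide. It reasoned that the bond exchange should make the step clearly downhill, but that acyl stabilisation of the reactant should temper this.

Any number needs its terms first: unless the sentence names something else, read every energy as electronic energy at ωB97M-V/def2-TZVP on geometries from B3LYP-D3(BJ)/def2-SVP in the gas phase and every barrier as measured from the reactant at its lowest located minimum. How high is the saddle point, then? The calculation finds a 26.1 kcal/mol barrier at ωB97M-V/def2-TZVP//B3LYP-D3(BJ)/def2-SVP in the gas phase, in electronic energy, above the reactant at its lowest located minimum. The blind forecast of 20.0 kcal/mol for the barrier in electronic energy above the reactant at its lowest located minimum at ωB97M-V/def2-TZVP//B3LYP-D3(BJ)/def2-SVP in the gas phase came out 6.1 kcal/mol too low.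

Is that bare figure the one to trust? Zero-point motion is the first thing to ask about, and that correction leaves a 25.2 kcal/mol barrier at ωB97M-V/def2-TZVP//B3LYP-D3(BJ)/def2-SVP in the gas phase, in electronic energy with zero-point energy, above the reactant at its lowest located minimum. Heat content is the next question, and here stands a 24.9 kcal/mol barrier at ωB97M-V/def2-TZVP//B3LYP-D3(BJ)/def2-SVP in the gas phase, in enthalpy, above the reactant at its lowest located minimum. Then comes a 26.2 kcal/mol barrier at ωB97M-V/def2-TZVP//B3LYP-D3(BJ)/def2-SVP in the gas phase, in free energy (harmonic, 1 atm), above the reactant at its lowest located minimum. What do the soft vibrations do? Their treatment brings a 25.7 kcal/mol barrier at ωB97M-V/def2-TZVP//B3LYP-D3(BJ)/def2-SVP in the gas phase, in free energy (low modes after Grimme, 1 atm), above the reactant at its lowest located minimum.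

One convention remains to be checked. A free energy for dissolved species is quoted at a standard state, the fixed concentration to which each species is referred. That reference yields a 26.2 kcal/mol barrier at ωB97M-V/def2-TZVP//B3LYP-D3(BJ)/def2-SVP in the gas phase, in free energy (harmonic, 1 M), above the reactant at its lowest located minimum. With the soft vibrations treated as before, it yields a 25.7 kcal/mol barrier at ωB97M-V/def2-TZVP//B3LYP-D3(BJ)/def2-SVP in the gas phase, in free energy (low modes after Grimme, 1 M), above the reactant at its lowest located minimum.

From where does the count begin? The path has a starting point of its own, and from there the calculation has a 22.0 kcal/mol barrier at ωB97M-V/def2-TZVP//B3LYP-D3(BJ)/def2-SVP in the gas phase, in electronic energy, above the minimum at the reactant end of the path.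

Where does the step lead? The step ends with a -16.2 kcal/mol reaction energy at ωB97M-V/def2-TZVP//B3LYP-D3(BJ)/def2-SVP in the gas phase, in electronic energy, between the reactant and the product, each at its lowest located minimum. The blind forecast of -25.0 kcal/mol for the reaction energy in electronic energy between the reactant and the product, each at its lowest located minimum at ωB97M-V/def2-TZVP//B3LYP-D3(BJ)/def2-SVP in the gas phase came out 8.8 kcal/mol too low. The path itself shows a -18.9 kcal/mol reaction energy at ωB97M-V/def2-TZVP//B3LYP-D3(BJ)/def2-SVP in the gas phase, in electronic energy, between the minima at the two ends of the path. Beside it stands a -24.6 kcal/mol reaction energy at B3LYP-D3(BJ)/def2-SVP in the gas phase, in electronic energy, between the minima at the two ends of the path.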